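`C1CC1[N+:5](=[CH2:1])[O-:4].FC(F)(F)[C:3]#[N:8]`

Study note, nitrone plus nitrile. Groups at the reacting atoms, as drawn: a cyclopropyl ring sits on N5, a trifluoromethyl group sits on C3, and C1 is a bare methylene end with two hydrogens and no substituent. O4 and N8 carry no group at all. The reaction as drawn: `C1CC1[N+:5](=[CH2:1])[O-:4].FC(F)(F)[C:3]#[N:8]>>FC(F)(F)[C:3]1=[N:8][CH2:1][N:5](C2CC2)[O:4]1`. The step drawn here, read from left to right, is a 1,3-dipolar cycloaddition of a nitrone to a nitrile.

The nitrone `[CH2:1]=[N+:5]([O-:4])C1CC1` offers a chain of three atoms: C1, N5 and O4. C1 is joined to N5 by a double bond, N5 carries the formal positive charge, and O4, joined to N5 by a single bond, carries the formal negative charge. N5 has three bonded neighbours: C1, O4 and a ring carbon of the cyclopropyl group. The nitrile `[N:8]#[C:3]C(F)(F)F` offers two atoms, C3 and N8, joined by a triple bond, and C3 also holds the trifluoromethyl group. Neither of these two atoms carries a formal charge.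

The ends of the chain meet the ends of the triple bond: C1 pairs with N8 and O4 pairs with C3. So two bonds form, C1-N8 and O4-C3. C1-N5 drops to a single bond. N8-C3 is a triple bond on the left of the arrow and a double bond on the right. At the saddle point the reacting atoms form a ring of five atoms.

The product `FC(F)(F)[C:3]1=[N:8][CH2:1][N:5](C2CC2)[O:4]1` holds a new five-membered ring, in the order O4, N5, C1, N8, C3, with no formal charge on any atom. C3 now bears the trifluoromethyl group, O4 and the double bond to N8, C1 is a methylene between two nitrogens, and N5 keeps its cyclopropyl group.

Barriers from the separated molecules, in electronic energy, in the gas phase, on geometries optimised at B3LYP-D3(BJ)/def2-SVP. Between B3LYP-D3(BJ)/def2-SVP and ωB97M-V/def2-TZVP this step's barrier moves by +3.0 kcal/mol: from 3.2 kcal/mol to 6.2 kcal/mol. In its class, 51 steps computed alike, the same change comes to +3.2 kcal/mol in the median and to between +1.7 kcal/mol and +4.0 kcal/mol in eight of ten: this step lies inside that span. What to allow for on a next step of this class computed alike: 1.5 kcal/mol around the barrier at B3LYP-D3(BJ)/def2-SVP with the class's median added, as in eight of ten or more of these steps. On this step itself 3.2 kcal/mol with the median added gives 6.4 kcal/mol, 0.2 kcal/mol from the 6.2 kcal/mol at ωB97M-V/def2-TZVP: within that allowance; with nothing added the two barriers lie 3.0 kcal/mol apart; this step is itself among the 51 steps counted.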